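The ring to keep an eye on is the one in which the bonds change, and it can be read from the reaction as drawn: `C[Si](C)(C)/[CH:7]=[CH:1]\[CH:5]=[CH2:9].C[C:3]#[C:8]C#N>>C[Si](C)(C)[C@@H:7]1[CH:1]=[CH:5][CH2:9][C:8](C#N)=[C:3]1C`. As drawn, from left to right, this step is a Diels-Alder reaction with an alkyne as the dienophile. At the saddle point the reacting atoms form a ring of six atoms: C7, C1, C5, C9, C8 and C3. On the left, the four-carbon chain runs C7, C1, C5, C9, with the trimethylsilyl group on C7 and a methylene end at C9. The alkyne carbons are C3, which bears the methyl group, and C8, which bears the cyano group. Two bonds form, C9-C8 and C7-C3. In the drawn product, C5-C1 rises to a double bond, while C9-C5 and C1-C7 each drop to a single bond. C8-C3 is drawn triple on the left and double on the right.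

The saddle point and the minima on both sides were optimised at B3LYP-D3(BJ)/def2-SVP, and every other level here is a single point on those geometries. A chemist planning this step meets a barrier in a paper as one number at one level. How high is the barrier on these structures? What does each other level do to it? Unless something else is named, barriers are counted from the separated molecules and given in electronic energy, in the gas phase, at B3LYP-D3(BJ)/def2-SVP.

Take the levels by their names, one functional after another, and within a functional one basis set after another. Set against B3LYP-D3(BJ)/def2-SVP, B3LYP/6-31G(d)//B3LYP-D3(BJ)/def2-SVP raises the barrier, counted from the separated molecules, by 12.0 kcal/mol; both barriers are in electronic energy in the gas phase. Next in line, set against B3LYP-D3(BJ)/def2-SVP, B3LYP-D3(BJ)/def2-TZVP//B3LYP-D3(BJ)/def2-SVP raises the barrier, counted from the separated molecules, by 2.6 kcal/mol; both barriers are in electronic energy in the gas phase. A different functional name comes up now, with two basis sets. With the first of them, set against B3LYP-D3(BJ)/def2-SVP, M06-2X/6-311+G(d,p)//B3LYP-D3(BJ)/def2-SVP raises the barrier, counted from the separated molecules, by 3.6 kcal/mol; both barriers are in electronic energy in the gas phase. With the second, set against B3LYP-D3(BJ)/def2-SVP, M06-2X/6-31G(d)//B3LYP-D3(BJ)/def2-SVP raises the barrier, counted from the separated molecules, by 2.8 kcal/mol; both barriers are in electronic energy in the gas phase. One further functional name remains. Set against B3LYP-D3(BJ)/def2-SVP, ωB97M-V/def2-TZVP//B3LYP-D3(BJ)/def2-SVP raises the barrier, counted from the separated molecules, by 5.7 kcal/mol; both barriers are in electronic energy in the gas phase.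

Now the barriers themselves, in the same order, with the geometry's own level in front. Level after level on the same structures (the saddle point and the minima on both sides, from B3LYP-D3(BJ)/def2-SVP), the barrier in electronic energy above the separated molecules in the gas phase reads 18.3 kcal/mol at B3LYP-D3(BJ)/def2-SVP, 30.3 kcal/mol at B3LYP/6-31G(d), 20.9 kcal/mol at B3LYP-D3(BJ)/def2-TZVP, 21.9 kcal/mol at M06-2X/6-311+G(d,p), 21.1 kcal/mol at M06-2X/6-31G(d) and 24.0 kcal/mol at ωB97M-V/def2-TZVP.

What about the whole conversion to the product, taken in that same order of levels? The step comes out with a -65.5 kcal/mol reaction energy at B3LYP-D3(BJ)/def2-SVP in the gas phase, in electronic energy, between the separate, relaxed molecules of the two sides and with a -53.9 kcal/mol reaction energy at B3LYP/6-31G(d)//B3LYP-D3(BJ)/def2-SVP in the gas phase, in electronic energy, between the separate, relaxed molecules of the two sides. Next stand a -59.1 kcal/mol reaction energy at B3LYP-D3(BJ)/def2-TZVP//B3LYP-D3(BJ)/def2-SVP in the gas phase, in electronic energy, between the separate, relaxed molecules of the two sides and a -65.8 kcal/mol reaction energy at M06-2X/6-311+G(d,p)//B3LYP-D3(BJ)/def2-SVP in the gas phase, in electronic energy, between the separate, relaxed molecules of the two sides. The remaining two are a -69.3 kcal/mol reaction energy at M06-2X/6-31G(d)//B3LYP-D3(BJ)/def2-SVP in the gas phase, in electronic energy, between the separate, relaxed molecules of the two sides and a -66.8 kcal/mol reaction energy at ωB97M-V/def2-TZVP//B3LYP-D3(BJ)/def2-SVP in the gas phase, in electronic energy, between the separate, relaxed molecules of the two sides.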